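A: The lactone `O=[C:7]1[CH2:1][CH:2]=[C:8](C2CCC2)[CH2:3][O:9]1` is a six-membered ring with a cyclobutyl group on it. C8 carries that group, and C2 is its double-bond partner. C7 is the carbonyl carbon, bonded to O9 and to the methylene C1, while O9 is bonded to the methylene C3.

B: Which bonds change on the way to `O=C=O` and `C=CC(=C)C1CCC1`?

A: C1-C7 and C3-O9 break. C1-C2 and C8-C3 rise to double bonds, O9-C7 rises to a double bond, and C2-C8 drops to a single bond.

B: What would one expect from the structures?

A: The forecaster pictured the reverse of a hetero Diels-Alder addition. It reasoned that two single bonds would have to break with only partial payback from the forming pi bonds. The forecaster thought carbon dioxide and the conjugated diene would recover some energy. It expected the trade of two single bonds for two pi bonds to leave the reaction uphill in electronic energy.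

B: How high is the saddle point in the calculation?

A: Barriers are counted from the reactant at its lowest located minimum; unless something else is named they are given in electronic energy, in the gas phase, at ωB97M-V/def2-TZVP//B3LYP-D3(BJ)/def2-SVP. On that footing the calculation arrives at a barrier of 46.8 kcal/mol in electronic energy above the reactant at its lowest located minimum at ωB97M-V/def2-TZVP//B3LYP-D3(BJ)/def2-SVP in the gas phase. The blind forecast of 42.0 kcal/mol for the barrier in electronic energy above the reactant at its lowest located minimum at ωB97M-V/def2-TZVP//B3LYP-D3(BJ)/def2-SVP in the gas phase lies 4.8 kcal/mol under the calculated value.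

B: And the two sides as separate molecules?

A: Between them the calculation finds a reaction energy of 2.3 kcal/mol in electronic energy between the separate, relaxed molecules of the two sides at ωB97M-V/def2-TZVP//B3LYP-D3(BJ)/def2-SVP in the gas phase. The blind forecast of 8.0 kcal/mol for the reaction energy in electronic energy between the separate, relaxed molecules of the two sides at ωB97M-V/def2-TZVP//B3LYP-D3(BJ)/def2-SVP in the gas phase lies 5.7 kcal/mol over the calculated value.

B: That is all bare electronic energy. What comes next?

A: Zero-point energy is the vibrational energy that a molecule keeps even at absolute zero. With it included, the step shows a barrier of 44.3 kcal/mol in electronic energy with zero-point energy above the reactant at its lowest located minimum at ωB97M-V/def2-TZVP//B3LYP-D3(BJ)/def2-SVP in the gas phase. Next comes a barrier of 44.3 kcal/mol in enthalpy above the reactant at its lowest located minimum at ωB97M-V/def2-TZVP//B3LYP-D3(BJ)/def2-SVP in the gas phase. Then there is a barrier of 44.4 kcal/mol in free energy (harmonic, 1 atm) above the reactant at its lowest located minimum at ωB97M-V/def2-TZVP//B3LYP-D3(BJ)/def2-SVP in the gas phase. The low modes give a barrier of 44.4 kcal/mol in free energy (low modes after Grimme, 1 atm) above the reactant at its lowest located minimum at ωB97M-V/def2-TZVP//B3LYP-D3(BJ)/def2-SVP in the gas phase. Changing the standard state gives a barrier of 44.4 kcal/mol in free energy (harmonic, 1 M) above the reactant at its lowest located minimum at ωB97M-V/def2-TZVP//B3LYP-D3(BJ)/def2-SVP in the gas phase, and with both changes the step shows a barrier of 44.4 kcal/mol in free energy (low modes after Grimme, 1 M) above the reactant at its lowest located minimum at ωB97M-V/def2-TZVP//B3LYP-D3(BJ)/def2-SVP in the gas phase.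

B: And at the geometry's own level?

A: Going from electronic energy to electronic energy with zero-point energy at B3LYP-D3(BJ)/def2-SVP in the gas phase lowers the barrier, counted from the reactant at its lowest located minimum, by 2.5 kcal/mol. Going from electronic energy to free energy (harmonic, 1 M) at B3LYP-D3(BJ)/def2-SVP in the gas phase lowers the barrier, counted from the reactant at its lowest located minimum, by 2.3 kcal/mol.

B: What do other levels give on the same structures?

A: On the geometries optimised at B3LYP-D3(BJ)/def2-SVP, the saddle point's and those of the minima on both sides, the barrier in electronic energy above the reactant at its lowest located minimum in the gas phase comes to 41.2 kcal/mol at B3LYP-D3(BJ)/def2-SVP, 48.4 kcal/mol at M06-2X/def2-TZVP, 44.7 kcal/mol at ωB97X-D/6-311+G(d,p), 49.0 kcal/mol at ωB97X-D/def2-SVP and 46.8 kcal/mol at ωB97M-V/def2-TZVP. In electronic energy in the gas phase, the change from B3LYP-D3(BJ)/def2-SVP to M06-2X/def2-TZVP//B3LYP-D3(BJ)/def2-SVP raises the barrier, counted from the reactant at its lowest located minimum, by 7.2 kcal/mol. In electronic energy in the gas phase, the change from B3LYP-D3(BJ)/def2-SVP to ωB97X-D/def2-SVP//B3LYP-D3(BJ)/def2-SVP raises the barrier, counted from the reactant at its lowest located minimum, by 7.7 kcal/mol. In electronic energy in the gas phase, the change from B3LYP-D3(BJ)/def2-SVP to ωB97X-D/6-311+G(d,p)//B3LYP-D3(BJ)/def2-SVP raises the barrier, counted from the reactant at its lowest located minimum, by 3.5 kcal/mol.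

B: Last, the continuum solvents?

A: For toluene, going from the gas phase to a conductor-like polarizable continuum model of toluene at B3LYP-D3(BJ)/def2-SVP, in electronic energy, lowers the barrier, counted from the reactant at its lowest located minimum, by 1.2 kcal/mol. With the second model, going from the gas phase to the SMD (solvation model based on density) continuum model of toluene at B3LYP-D3(BJ)/def2-SVP, in electronic energy, moves the barrier, counted from the reactant at its lowest located minimum, by 0.5 kcal/mol, which counts as about the same. For acetonitrile, going from the gas phase to a conductor-like polarizable continuum model of acetonitrile at B3LYP-D3(BJ)/def2-SVP, in electronic energy, lowers the barrier, counted from the reactant at its lowest located minimum, by 2.3 kcal/mol. The second model there has it that going from the gas phase to the SMD (solvation model based on density) continuum model of acetonitrile at B3LYP-D3(BJ)/def2-SVP, in electronic energy, lowers the barrier, counted from the reactant at its lowest located minimum, by 1.7 kcal/mol.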